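Here is the problem as it is set. We take the reaction `N#[C:8][C@@H:4]([OH:9])[CH:7]=O>>O=[C:7]=[CH2:4].N#[C:8][OH:9]`, in which one reactant gives two products. How high is the barrier, and what is the reaction energy?

The saddle point and the energies at B97-D3/def2-mSVP are those of the data set of Grambow, Pattanaik and Green: electronic energies in the gas phase, each side as the set optimised it, the molecules of a side together as one complex. The set checked that the motion of the imaginary mode fits the bonds that change and reports no path followed down from the saddle point. Bond orders (Wiberg, IAO basis) and IAO charges are ours, at B3LYP-D3(BJ)/def2-SVP on the set's geometries, as is any energy named at that level.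

We begin with the drawn structures. In the reactant `N#[C:8][C@@H:4]([OH:9])[CH:7]=O`, C4 carries the cyano carbon C8, the hydroxyl oxygen O9 and the formyl carbon C7, and C7 carries H7. In the products, O9 sits on C8 and the former H7 sits on C4. So O9-C8 forms and C4-H7 forms, while C4-C8 breaks, C7-H7 breaks and O9-C4 breaks. That makes five bonds to account for at one saddle point.

What would one say without a computer? The forecaster reasoned that moving the oxygen onto a linear cyano group through a small ring is geometrically awkward, and that coupling it with a hydrogen shift should make the barrier very high. The forecaster pictured the hydrogen roughly equidistant between C7 and C4, so the new bond to C4 should be long but engaged. It reasoned that O9 attacks C8 while its old bond to C4 is still breaking, so the new oxygen-carbon bond should be long.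

Now the height. The calculation gives a 97.5 kcal/mol barrier above the reactant. On the barrier: the blind forecast of 72.0 kcal/mol for the barrier lies 25.5 kcal/mol under the calculated value. For the two sides we have an 11.7 kcal/mol reaction energy. The way back meets a reverse barrier above the products' complex that comes to 85.8 kcal/mol.

Next, what does the saddle point look like? The calculation gives lengths of 1.48 Å for O9-C8 and 1.59 Å for C4-H7 and 1.64 Å for C4-C8 and 1.24 Å for C7-H7 and 2.02 Å for O9-C4 at the transition state. On the oxygen's new bond: the forecast of 1.95 Å for O9-C8 is 0.47 Å longer than the calculated value. On the hydrogen's new bond: the forecast of 1.35 Å for C4-H7 is 0.24 Å shorter than the calculated value.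

How far has each forming bond come? In bond order, O9-C8 has made 64% of its change in bond order, and C4-H7 has made 30% of its change in bond order. Among the breaking bonds, O9-C4 has made 72% of its change in bond order, and O9-C4 is further along than C4-C8 at the transition state. On the hydrogen's old bond: at the transition state, O9-C4 is further along than C7-H7. Over all five, the several forming and breaking bonds have made 48% of their change in bond order on average at the transition state.

In short: a barrier of 97.5 kcal/mol above the reactant at B97-D3/def2-mSVP; a reaction energy of 11.7 kcal/mol at B97-D3/def2-mSVP.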